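Which bonds differ between the two sides of this step, and what sits at its reacting atoms? In the reactant `c1ccc(S[C:7]([O:2][CH2:8][CH:4]=[CH2:1])=[S:9])nc1`, C7 carries three groups: O2, a doubly bonded S9, and a sulfur atom that links it to a pyridine ring at the ring carbon next to the nitrogen. O2 bears the allyl chain, with C8 as the methylene carbon on oxygen, C4 as the carbon with one hydrogen, and C1 as the methylene end, doubly bonded to C4. In the product `c1ccc(S[C:7](=[O:2])[S:9][CH2:1][CH:4]=[CH2:8])nc1`, C7 is a carbonyl carbon between two sulfur atoms, S9 and the one bearing the pyridine ring. S9 bears the allyl chain through C1, and C8 is the methylene end, doubly bonded to C4. As drawn, from left to right, this step is a [3,3] rearrangement of an O-allylic thiono compound to the S-allylic thiolo compound, drawn as one step. The new bond on the product side is S9-C1, which forms between the doubly bonded sulfur of the reactant and its alkene end. O2-C8, the bond from oxygen to the chain, breaks. C7-O2 rises to a double bond and S9-C7 drops to a single bond. C8-C4 rises to a double bond and C4-C1 drops to a single bond. One set of geometries, optimised at B3LYP-D3(BJ)/def2-SVP, serves both levels; the comparison is of electronic energies in the gas phase; each reaction energy is taken between the reactant and the product, each at its lowest located minimum. At B3LYP-D3(BJ)/def2-SVP this step's reaction energy is -13.1 kcal/mol; at B3LYP-D3(BJ)/def2-TZVP it is -15.9 kcal/mol; the shift is -2.8 kcal/mol. Over 367 counted steps of this class, the shift has a median of -2.3 kcal/mol, eight of ten from -2.7 kcal/mol to -1.8 kcal/mol; this step is among those counted and lies under that span. For a further step of this class, its reaction energy at B3LYP-D3(BJ)/def2-SVP less 2.3 kcal/mol stands for the one at B3LYP-D3(BJ)/def2-TZVP, usually to within 0.5 kcal/mol (how far that span reaches from its median); the margin tells how well the one level can stand in for the other in this class, not how accurate either is. This step by the rule: -13.1 kcal/mol less 2.3 kcal/mol comes to -15.4 kcal/mol, where B3LYP-D3(BJ)/def2-TZVP gives -15.9 kcal/mol; the two values lie 0.5 kcal/mol apart, inside the margin; taken over unchanged, the value at B3LYP-D3(BJ)/def2-SVP would lie 2.8 kcal/mol from the one at B3LYP-D3(BJ)/def2-TZVP; since the margin is the span's longer side, a step beyond the end nearer the median can still lie inside it.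

How often such an estimate holds was counted on some computed cases of the class; for further cases it may hold less often.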